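Student: When one ring opening is quoted with several barriers, which number is "the barrier"?

Tutor: Let us begin with the drawing: `O=[C:7]1[CH:6]=[C:9](c2cccnc2)[C@H:2]1Cl>>O=[C:7]=[CH:6]/[C:9](c1cccnc1)=[CH:2]\Cl`. The four-membered ring holds C7, C6, C9 and C2. C7 carries the carbonyl oxygen, C2 carries the chlorine and a hydrogen, C9 carries the pyridine ring, and C6 carries a hydrogen. C2 is bonded to C7 and to C9. Reading across the arrow, C7-C2 breaks. C7-C6 rises to a double bond, C9-C2 rises to a double bond, and C6-C9 drops to a single bond.

The step drawn here, read from left to right, is an electrocyclic ring opening of a cyclobutenone to a vinylketene.

Two questions are open. How high does the saddle point stand above the reactant, and does that height depend on the kind of energy we quote? And where does the path end, measured against its start?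

We need one convention to begin with: what follows is electronic energy at ωB97M-V/def2-TZVP on geometries from B3LYP-D3(BJ)/def2-SVP in the gas phase, with each barrier counted from the reactant at its lowest located minimum, wherever nothing else is named. For this opening, the calculation arrives at a 34.5 kcal/mol barrier above the reactant at its lowest located minimum, in electronic energy at ωB97M-V/def2-TZVP//B3LYP-D3(BJ)/def2-SVP in the gas phase. Zero-point energy is the next term to bring in, and the step then has a 32.7 kcal/mol barrier above the reactant at its lowest located minimum, in electronic energy with zero-point energy at ωB97M-V/def2-TZVP//B3LYP-D3(BJ)/def2-SVP in the gas phase. Enthalpy comes next, with a 32.8 kcal/mol barrier above the reactant at its lowest located minimum, in enthalpy at ωB97M-V/def2-TZVP//B3LYP-D3(BJ)/def2-SVP in the gas phase.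

The quantity that enters a rate expression is the difference between the transition state and the reactant at fixed temperature and pressure, with the thermal terms of both counted. With every vibration treated as harmonic, the step has a 32.7 kcal/mol barrier above the reactant at its lowest located minimum, in free energy (harmonic, 1 atm) at ωB97M-V/def2-TZVP//B3LYP-D3(BJ)/def2-SVP in the gas phase. The shift itself can be quoted as well: going from electronic energy to free energy (harmonic, 1 atm) at B3LYP-D3(BJ)/def2-SVP in the gas phase lowers the barrier, counted from the reactant at its lowest located minimum, by 1.8 kcal/mol. Treating the low modes after Grimme brings us to a 32.7 kcal/mol barrier above the reactant at its lowest located minimum, in free energy (low modes after Grimme, 1 atm) at ωB97M-V/def2-TZVP//B3LYP-D3(BJ)/def2-SVP in the gas phase.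

The standard state is the remaining choice. The harmonic treatment then gives a 32.7 kcal/mol barrier above the reactant at its lowest located minimum, in free energy (harmonic, 1 M) at ωB97M-V/def2-TZVP//B3LYP-D3(BJ)/def2-SVP in the gas phase. Grimme's treatment of the low modes, with that standard state, gives a 32.7 kcal/mol barrier above the reactant at its lowest located minimum, in free energy (low modes after Grimme, 1 M) at ωB97M-V/def2-TZVP//B3LYP-D3(BJ)/def2-SVP in the gas phase.

Now to where the step leads. The opening has a reaction energy of 0.5 kcal/mol between the minima at the two ends of the path, in electronic energy at ωB97M-V/def2-TZVP//B3LYP-D3(BJ)/def2-SVP in the gas phase. The opening also has a reaction energy of -1.1 kcal/mol between the minima at the two ends of the path, in electronic energy at B3LYP-D3(BJ)/def2-SVP in the gas phase.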